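`COc1cccc(C[CH:6]=[O+:3][BH3-:8])c1`

Notes to self, one step. On the left, C6 carries one hydrogen, a double bond to O3 and a methylene leading to a benzene ring, and that ring has a methoxy group meta to the methylene. O3 bears a formal plus charge and sits between C6 and B8. B8 bears a formal minus charge and holds three hydrogens, one of them H8. Drawn out: `COc1cccc(C[CH:6]=[O+:3][BH3-:8])c1>>COc1cccc(C[CH2:6][O:3][BH2:8])c1`. H8-C6 forms, B8-H8 breaks, and C6-O3 drops to a single bond. On the right, B8 is neutral, keeps two hydrogens and stays on O3.

The step drawn here, read from left to right, is a hydride shift from boron to carbon in the Lewis adduct of a borane and a carbonyl compound.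

The forecaster reasoned that the positive charge on O3 should make C6 strongly electrophilic. It reasoned that the pull from O3 and the push of the anionic boron to shed H8 would make the passage easy. The forecaster thought the methylene should insulate the ring from C6. The forecaster reasoned that trading the carbon-oxygen pi bond and the boron-hydrogen bond for a carbon-hydrogen bond and a strong boron-oxygen bond should make the step strongly downhill. It thought that relaxing the charge separation would help as well.

Now the energies. Energies are given in electronic energy at ωB97M-V/def2-TZVP//B3LYP-D3(BJ)/def2-SVP in the gas phase, unless something else is named, and a barrier is counted from the reactant at its lowest located minimum. For the saddle point, the calculation has a barrier of 13.8 kcal/mol in electronic energy above the reactant at its lowest located minimum at ωB97M-V/def2-TZVP//B3LYP-D3(BJ)/def2-SVP in the gas phase. The blind forecast of 8.0 kcal/mol for the barrier in electronic energy above the reactant at its lowest located minimum at ωB97M-V/def2-TZVP//B3LYP-D3(BJ)/def2-SVP in the gas phase lies 5.8 kcal/mol under the calculated value.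

Next, the kinds of energy, one rung at a time. The first rung brings a barrier of 12.8 kcal/mol in electronic energy with zero-point energy above the reactant at its lowest located minimum at ωB97M-V/def2-TZVP//B3LYP-D3(BJ)/def2-SVP in the gas phase.

The enthalpy of activation is the heat content of the saddle point minus that of the reactant, with the zero-point and thermal terms of both included.

Here that quantity comes to a barrier of 12.4 kcal/mol in enthalpy above the reactant at its lowest located minimum at ωB97M-V/def2-TZVP//B3LYP-D3(BJ)/def2-SVP in the gas phase. Going from electronic energy to enthalpy at B3LYP-D3(BJ)/def2-SVP in the gas phase lowers the barrier, counted from the reactant at its lowest located minimum, by 1.4 kcal/mol.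

The free-energy rung brings a barrier of 13.4 kcal/mol in free energy (harmonic, 1 atm) above the reactant at its lowest located minimum at ωB97M-V/def2-TZVP//B3LYP-D3(BJ)/def2-SVP in the gas phase. Changing the standard state gives a barrier of 13.4 kcal/mol in free energy (harmonic, 1 M) above the reactant at its lowest located minimum at ωB97M-V/def2-TZVP//B3LYP-D3(BJ)/def2-SVP in the gas phase. Treating the low modes separately gives a barrier of 13.3 kcal/mol in free energy (low modes after Grimme, 1 atm) above the reactant at its lowest located minimum at ωB97M-V/def2-TZVP//B3LYP-D3(BJ)/def2-SVP in the gas phase. With both changes in place, the calculation arrives at a barrier of 13.3 kcal/mol in free energy (low modes after Grimme, 1 M) above the reactant at its lowest located minimum at ωB97M-V/def2-TZVP//B3LYP-D3(BJ)/def2-SVP in the gas phase.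

Where does the count start? The minimum at the reactant end of the path is a starting point of its own, and from there the saddle point stands at a barrier of 12.7 kcal/mol in electronic energy above the minimum at the reactant end of the path at ωB97M-V/def2-TZVP//B3LYP-D3(BJ)/def2-SVP in the gas phase.

Last, where the step leads. The path ends with a reaction energy of -39.9 kcal/mol in electronic energy between the minima at the two ends of the path at ωB97M-V/def2-TZVP//B3LYP-D3(BJ)/def2-SVP in the gas phase. Beside it stands a reaction energy of -39.3 kcal/mol in electronic energy between the minima at the two ends of the path at B3LYP-D3(BJ)/def2-SVP in the gas phase. Then comes a reaction energy of -39.2 kcal/mol in electronic energy between the separate, relaxed molecules of the two sides at ωB97M-V/def2-TZVP//B3LYP-D3(BJ)/def2-SVP in the gas phase. On the reaction energy, the blind forecast of -45.0 kcal/mol for the reaction energy in electronic energy between the separate, relaxed molecules of the two sides at ωB97M-V/def2-TZVP//B3LYP-D3(BJ)/def2-SVP in the gas phase lies 5.8 kcal/mol under the calculated value.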